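The groups on and next to the reacting atoms can be read straight from the drawing: `C=C/[CH:6]=[N+:5](\C)[CH2-:7].C1CC1[C:3]#[CH:9]>>C=C[C@@H:6]1[N:5](C)[CH2:7][C:3](C2CC2)=[CH:9]1`. As drawn, from left to right, this step is a 1,3-dipolar cycloaddition of an azomethine ylide to an alkyne.

On the left stand two molecules. In the ylide `C=C/[CH:6]=[N+:5](/[CH2-:7])C`, N5 carries a methyl group and a formal positive charge, and it is doubly bonded to C6, a carbon with one hydrogen and a vinyl group. The third neighbour of N5 is C7, a methylene end with the formal negative charge. The alkyne `[CH:9]#[C:3]C1CC1` has a triple bond between C3 and C9: C3 bears a cyclopropyl ring of three carbons, and C9 bears one hydrogen. On the right stands one molecule, `C=C[C@H:6]1[CH:9]=[C:3](C2CC2)[CH2:7][N:5]1C`, with no formal charge. Two new bonds appear in it: C6-C9 forms and C7-C3 forms. They close a ring of five atoms, made up of N5, C6, C9, C3 and C7. No bond between labelled atoms is gone from the drawing. C6-N5 drops to a single bond, and C9-C3 is drawn as a double bond in the ring. C6 now holds a hydrogen, the vinyl group, N5 and C9, and it is drawn as a stereocentre of one configuration.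

A reaction energy is the difference between the separate, relaxed molecules of the two sides; all energies are electronic energies in the gas phase; one set of geometries, optimised at B3LYP-D3(BJ)/def2-SVP, serves both levels. The reaction energy of this step is -75.8 kcal/mol at M06-2X/def2-TZVP, -82.8 kcal/mol at ωB97M-V/def2-TZVP, a shift of -7.0 kcal/mol. Among the 482 steps counted for this class, the shift has its median at -5.5 kcal/mol; -6.7 kcal/mol to -4.3 kcal/mol holds eight of ten; this step is among those counted and lies under that span. For a further step in this class, its reaction energy at M06-2X/def2-TZVP less 5.5 kcal/mol stands for the one at ωB97M-V/def2-TZVP; 1.2 kcal/mol is the margin (how far that span reaches from its median); that margin is on the change of level alone. Applied to this step, the rule turns -75.8 kcal/mol into -81.3 kcal/mol (less 5.5 kcal/mol); the calculation at ωB97M-V/def2-TZVP has -82.8 kcal/mol, 1.5 kcal/mol away, outside the margin.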